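Let us begin with what the forecaster could see. It had the structures on the board and the bonds that change. It could see no number from the calculation. We put the step up in the same way: `C[C:2](=[O:6])[O:7][CH2:1][CH2:4]c1ncco1>>C[C:2]([OH:6])=[O:7].c1coc([CH:4]=[CH2:1])n1`.

The step drawn here, read from left to right, is an ester pyrolysis (syn elimination of an acid from a carboxylic or carbonic ester).

On the left stands an acetate ester. Its alkoxy oxygen O7 is bonded to C1, C1 is bonded to C4, and C4 carries H4 and the oxazole ring. C2 carries the carbonyl oxygen O6. On the right stand acetic acid and an oxazole with a vinyl group on it. As drawn, H4-O6 forms, H4-C4 breaks and C1-O7 breaks. C4-C1 rises to a double bond, O7-C2 rises to a double bond, and C2-O6 drops to a single bond. The reacting atoms make a ring of six atoms: H4, O6, C2, O7, C1 and C4.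

What would the climb cost? The forecaster reasoned that the oxazole ring on C4 should help as H4 departs. It argued that the new double bond would lie in conjugation with that ring. It expected only a slight saving from these two effects. The forecaster thought the price should come from a carbon-oxygen bond and a carbon-hydrogen bond both being disrupted while the new bonds would be only partly formed.

For the saddle point the forecaster expected C1-O7 to be well extended. It expected H4 to sit between C4 and O6, with H4-O6 still somewhat longer than a normal hydroxyl bond. The forecaster concluded that the transition state should be central, because breaking of the heavy-atom bond would be well along while the transfer of the hydrogen would be only partway.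

Now we turn to the optimised structures, one bond at a time. We begin with the bond to O7. The calculation has C1-O7 measuring 1.43 Å at the reactant end of the path and C1-O7 measuring 1.78 Å at the transition state. The forecast of 2.05 Å for C1-O7 came out 0.27 Å too long.

We move over to H4 and look at its carbon side. Here the optimised structures give H4-C4 measuring 1.10 Å at the reactant end of the path and H4-C4 measuring 1.47 Å at the transition state. On its oxygen side, the acid product has H4-O6 measuring 0.97 Å at the product end of the path. The saddle point has H4-O6 measuring 1.17 Å at the transition state. The forecast of 1.30 Å for H4-O6 came out 0.13 Å too long. One angle rounds off the geometry: the computed saddle point has an angle H4-C4-C1-O7 of -14° at the transition state.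

Next we want heights on the energy scale. Unless something else is named, an energy here is an electronic energy at ωB97M-V/def2-TZVP on geometries from B3LYP-D3(BJ)/def2-SVP in the gas phase, and a barrier is counted from the minimum at the reactant end of the path. For the step as a whole we have a reaction energy in electronic energy between the minima at the two ends of the path at ωB97M-V/def2-TZVP//B3LYP-D3(BJ)/def2-SVP in the gas phase that comes to 12.1 kcal/mol. A continuum around the molecule is our next question. Going from the gas phase to the SMD (solvation model based on density) continuum model of toluene at B3LYP-D3(BJ)/def2-SVP, in electronic energy, moves the barrier, counted from the reactant at its lowest located minimum, by 0.2 kcal/mol, which counts as about the same. Going from the gas phase to the SMD (solvation model based on density) continuum model of acetonitrile at B3LYP-D3(BJ)/def2-SVP, in electronic energy, moves the barrier, counted from the reactant at its lowest located minimum, by 0.5 kcal/mol, which counts as about the same.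

Now the climb itself, compared across functionals. Keeping the structures of the saddle point and of the minima on both sides as B3LYP-D3(BJ)/def2-SVP gave them, the barrier in electronic energy above the minimum at the reactant end of the path in the gas phase is 42.8 kcal/mol at B3LYP-D3(BJ)/def2-SVP, 46.3 kcal/mol at B3LYP-D3(BJ)/6-31G(d), 47.6 kcal/mol at M06-2X/def2-TZVP, 46.6 kcal/mol at ωB97X-D/def2-SVP and 46.5 kcal/mol at ωB97M-V/def2-TZVP. The blind forecast of 44.0 kcal/mol for the barrier in electronic energy above the minimum at the reactant end of the path at ωB97M-V/def2-TZVP//B3LYP-D3(BJ)/def2-SVP in the gas phase came out 2.5 kcal/mol too low.

One more convention is needed for the last question. By bond order is meant the Wiberg bond order in the IAO basis, by charge the IAO charge, at B3LYP-D3(BJ)/def2-SVP.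

How far has each bond come? The forming and breaking bonds carry an H4-O6 bond order of 0.49 at the transition state, an H4-C4 bond order of 0.34 and a C1-O7 bond order of 0.53. The heavy-atom skeleton has a C4-C1 bond order of 1.26, an O7-C2 bond order of 1.44 and a C2-O6 bond order of 1.39. Set against the two ends of the path, H4-O6 has made 59% of its change in bond order, and H4-C4 has made 64% of its change in bond order. C1-O7 has made 43% of its change in bond order. At the transition state, C1-O7 is less advanced than H4-O6, and at the transition state, C1-O7 is less advanced than H4-C4. The forecaster's guess that breaking of C1-O7 would be further along than the transfer of the hydrogen does not hold. The three forming and breaking bonds have made 55% of their change in bond order on average at the transition state, with a synchronicity of 0.89 at the transition state. Along the path the bonds change in one stage. On the look of the saddle point: the blind forecast that the transition state would be central holds: this is a central transition state.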